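On seeing the structures, the forecaster pictured the methoxy oxygen bridging two carbons while the chain closes into a small ring. What do the drawn structures themselves say? The reactant is `C[O:9]/[C:4](C)=N\[CH:3]=[CH:6]/C` and the product is `C[O:9][CH:6](C)[CH:3]1N=[C:4]1C`. In the reactant O9 is bonded to C4. In the product it is bonded to C6, and C4, C3 and the nitrogen make a ring of three atoms. So C4-O9 breaks, C6-O9 forms and C4-C3 forms. The reacting atoms C4, C3, C6 and O9 make a ring of four atoms at the saddle point.

What would the cost be? The forecaster reasoned that the carbon-oxygen bond at the imidate carbon has partial double character, so that breaking it should cost extra. It reasoned that a compact, bridged rearrangement of several bonds, with nothing to ease any separation of charge, should be costly to reach. How stretched would the bonds be? The forecaster pictured the breaking carbon-oxygen bond as clearly stretched, and it thought the new carbon-carbon bond would stand roughly in the middle of its formation. The forecaster concluded that the transition state would be central.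

What has to be known now is the geometry at the saddle point. The calculation gives C4-C3 at 1.62 Å and C6-O9 at 2.31 Å and C4-O9 at 1.91 Å at the transition state. For the two contacts of the oxygen, C4-O9 at the transition state, 1.91 Å, is shorter than C6-O9, 2.31 Å.

Distances alone do not say how much bonding there is, and for that a definition is needed: charges are IAO charges and bond orders are Wiberg bond orders in the IAO basis, at B3LYP-D3(BJ)/def2-SVP on the data set's geometries. With it the calculation gives C4-C3 with a bond order of 0.63 at the transition state, C4-O9 with a bond order of 0.42 and C6-O9 with a bond order of 0.21. How far has each bond come? In shares of the change, C4-C3 has made 65% of its change in bond order, and C4-O9 has made 61% of its change in bond order. For the new carbon-oxygen bond, C6-O9 has made 22% of its change in bond order. Set side by side, C4-C3 is further along than C6-O9 at the transition state, and at the transition state, C6-O9 is less advanced than C4-O9. The former double bond of the vinyl part appears as C3-C6 with a bond order of 1.39 at the transition state. Where does the charge sit? The calculation puts -0.55 e on O9 and 0.34 e on C4. Over the three bonds, on average the three forming and breaking bonds stand at 49% of their change in bond order.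

How high is the saddle point? A convention comes before any energy: what follows is electronic energy at B3LYP-D3/TZVP in the gas phase wherever nothing else is named, with each barrier counted from the reactant as the data set optimised it on its own. The RGD1 data set gives the energies, at B3LYP-D3/TZVP; ours, on the set's geometries, are the bond orders and charges, at B3LYP-D3(BJ)/def2-SVP; the set assigned the saddle point to this reaction with a trained classifier, and it reports no path followed from it at a DFT level. The forward climb comes out as a 93.9 kcal/mol barrier in electronic energy at B3LYP-D3/TZVP in the gas phase (above the reactant as the data set optimised it on its own). Between the two sides the calculation gives a reaction energy in electronic energy at B3LYP-D3/TZVP in the gas phase (between the molecules of the two sides, each as the data set optimised it on its own) that comes to 28.0 kcal/mol. For the way back it gives a reverse barrier of 65.9 kcal/mol in electronic energy at B3LYP-D3/TZVP in the gas phase (above the product as the data set optimised it on its own).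

Now the items, one at a time. On the breaking bond: the blind forecast of 1.90 Å for C4-O9 at the transition state is 0.01 Å shorter than the calculated value and counts as a hit. On the ring-closing bond: the forecast of 2.10 Å for C4-C3 is 0.48 Å longer than the calculated value. On the character of the saddle point: the blind forecast that the transition state would be central holds: the transition state is central. On the height: the blind forecast of 58.0 kcal/mol for the barrier in electronic energy at B3LYP-D3/TZVP in the gas phase (above the reactant as the data set optimised it on its own) lies 35.9 kcal/mol under the calculated value.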